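Read as drawn, `CC(=O)/[CH:7]=[CH:8]/[CH2:9][CH2:6]/[CH:3]=[CH:2]/C` is an open-chain diene with two methylene carbons, C6 and C9, joined at its centre. C6 is attached to C3 and C9 to C8, and each of these is one carbon of a double bond drawn trans. The outer carbon of one double bond, C2, carries a methyl group. The outer carbon of the other, C7, carries an acetyl group, with its carbonyl carbon bonded directly to C7. The six atoms C2, C3, C6, C9, C8 and C7 are therefore the ones that matter, and the two substituents stand on the two ends of this chain.

The step is `CC(=O)/[CH:7]=[CH:8]/[CH2:9][CH2:6]/[CH:3]=[CH:2]/C>>CC(=O)[C@H:7]([C@@H:2](C)[CH:3]=[CH2:6])[CH:8]=[CH2:9]`. In it, C2-C7 forms and C6-C9 breaks, while C3-C6 and C9-C8 each rise to a double bond, and C2-C3 and C8-C7 each drop to a single bond. Both paths change these same bonds through a ring of six reacting atoms, and they go by the shape of that ring. The chair path leads to `[CH2:9]=[CH:8][C@H:7](C(C)=O)[C@@H:2](C)[CH:3]=[CH2:6]` and the boat path to `[CH2:6]=[CH:3][C@H:2](C)[C@@H:7]([CH:8]=[CH2:9])C(C)=O`. These two products are drawn as diastereomers, with opposite configuration at C7.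

What might separate the two paths? The forecaster reasoned that the acetyl group would lower both barriers roughly equally and would do little to tell the paths apart. The forecaster argued that the boat should suffer from eclipsing of the two allyl units and from repulsion between C3 and C8. The forecaster pictured the chair as staggered throughout. It thought that the methyl and acetyl groups would be forced closer together in the boat and would point apart in the chair. The forecaster expected that the chair path would have the lower barrier, and that the gap would somewhat exceed that of an unsubstituted open-chain diene.

What follows is electronic energy at ωB97M-V/def2-TZVP on geometries from B3LYP-D3(BJ)/def2-SVP in the gas phase wherever nothing else is named, with each barrier counted from the reactant at its lowest located minimum. On the ordering of the two barriers, the blind forecast that the chair path would have the lower barrier holds: the barrier in electronic energy above the reactant at its lowest located minimum at ωB97M-V/def2-TZVP//B3LYP-D3(BJ)/def2-SVP in the gas phase on the boat path, 46.7 kcal/mol, is higher than that on the chair path, 38.6 kcal/mol. The blind forecast of 7.0 kcal/mol for the gap by which the chair path would lie below the other, both barriers taken in electronic energy above the reactant at its lowest located minimum at ωB97M-V/def2-TZVP//B3LYP-D3(BJ)/def2-SVP in the gas phase, came out 1.1 kcal/mol too small, which counts as a hit.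

Stated as a single gap, the barrier in electronic energy above the reactant at its lowest located minimum at ωB97M-V/def2-TZVP//B3LYP-D3(BJ)/def2-SVP in the gas phase of the boat path lies 8.1 kcal/mol above that of the chair path. The chair path is favoured over the boat path, of the paths computed. Alongside these values stand the barriers from the geometry optimisations themselves, where the barrier in electronic energy above the reactant at its lowest located minimum at B3LYP-D3(BJ)/def2-SVP in the gas phase on the boat path, 38.5 kcal/mol, is higher than that on the chair path, 32.9 kcal/mol. Turning to the products of the two paths, the reaction energy in electronic energy between the separate, relaxed molecules of the two sides at ωB97M-V/def2-TZVP//B3LYP-D3(BJ)/def2-SVP in the gas phase on the chair path, 4.3 kcal/mol, and that on the boat path, 3.7 kcal/mol, are about the same.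

What, then, do the two saddle points look like? On the chair path the optimised structure has C2-C7 at 2.16 Å and C6-C9 at 2.23 Å at the chair transition state. The boat path reaches a structure with C2-C7 at 2.36 Å and C6-C9 at 2.41 Å at the boat transition state.

The bond orders are of Wiberg's kind, in the IAO basis, at B3LYP-D3(BJ)/def2-SVP. With that measure in hand, the mean share of their change in bond order that the two forming and breaking bonds have made at the chair transition state, 53%, and that at the boat transition state, 53%, are about the same. The transition state is central in both paths.

How evenly do the two bonds share the change within each structure? The synchronicity addresses that question, and the synchronicity at the chair transition state, 0.81, is larger than that at the boat transition state, 0.65. Looking inside the boat structure alone, at the boat transition state, C6-C9 is further along than C2-C7.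

The bond being broken can also be compared directly across the pair: C6-C9 at the chair transition state, 2.23 Å, is shorter than that bond at the boat transition state, 2.41 Å. Does the C2-C7 distance at the transition state go along with the barrier in this pair?

In this pair the lower barrier in electronic energy above the reactant at its lowest located minimum at ωB97M-V/def2-TZVP//B3LYP-D3(BJ)/def2-SVP in the gas phase goes with the shorter C2-C7 distance at the transition state.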